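`CC[N:3]=[N+:5]=[N-:2].CCOC(=O)C[C:6]#[CH:9]>>CCOC(=O)C[c:6]1[n:2][n:5][n:3](CC)[cH:9]1`

`CC[N:3]=[N+:5]=[N-:2].COC(=O)CC[C:6]#[CH:9]>>CC[n:3]1[n:5][n:2][c:6](CCC(=O)OC)[cH:9]1`

The two reactions drawn here belong to one class: read from left to right, each is a 1,3-dipolar cycloaddition of an azide to an alkyne.

The single change between the two structures lies in the group on the methylene carbon attached to C6: the ethoxycarbonyl member carries an ethoxycarbonyl group at that position, the (methoxycarbonyl)methyl member a (methoxycarbonyl)methyl group. The rest of the alkyne is common to both: a terminal triple bond C9-C6, with hydrogen on C9 and the methylene carbon on C6. That methylene carbon stands between the changed group and C6, so the group sits further off, neither on an atom that gains a bond nor next to one. The other reactant in both reactions is ethyl azide, a chain of three nitrogens, N3, N5 and N2, with the ethyl group on N3; N5 carries a formal positive charge and N2 a formal negative one. Two bonds form in each reaction, N3-C9 and N2-C6, and no bond breaks; N3-N5, N5-N2 and C9-C6 remain as bonds of the new ring. Each product is a triazole, a five-membered ring of C6, C9, N3, N5 and N2, with the ethyl group on N3, hydrogen on C9 and the side chain of the alkyne on C6.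

Both levels use one set of geometries, optimised at B3LYP-D3(BJ)/def2-SVP; for either member a barrier is the height above the separated molecules; the kind of energy and the medium stay the same throughout: electronic energy, in the gas phase; no lower barrier is named where the two lie within 1.0 kcal/mol.

At B3LYP/def2-SVP, the ethoxycarbonyl member has a barrier of 19.4 kcal/mol and the (methoxycarbonyl)methyl member one of 21.6 kcal/mol; the gap is 2.2 kcal/mol, and the lower barrier is the ethoxycarbonyl member's.

At B3LYP-D3(BJ)/def2-SVP the barrier is 13.9 kcal/mol for the ethoxycarbonyl member and 12.8 kcal/mol for the (methoxycarbonyl)methyl member; the gap is 1.1 kcal/mol, and the lower barrier is the (methoxycarbonyl)methyl member's.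

Between B3LYP/def2-SVP and B3LYP-D3(BJ)/def2-SVP the two barriers move by -5.5 kcal/mol (the ethoxycarbonyl member) and -8.8 kcal/mol (the (methoxycarbonyl)methyl member); the gap, the (methoxycarbonyl)methyl member's barrier less the ethoxycarbonyl member's, goes from +2.2 kcal/mol to -1.1 kcal/mol: a move of 3.3 kcal/mol.

Across 420 counted pairs of 327 reactions in this class, the same change of level moves a barrier by 6.4 kcal/mol in the median and a pair's gap by 0.6 kcal/mol, sizes without sign; eight of ten gaps move by 1.4 kcal/mol or less; among the 213 pairs with a called gap at B3LYP/def2-SVP the order is the same at B3LYP-D3(BJ)/def2-SVP for 163, the other way round for 7 and too close to call for 43; this pair is among those counted.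

If a further pair of this class is in question, what the gap is at B3LYP/def2-SVP serves as the estimate at B3LYP-D3(BJ)/def2-SVP, and eight of ten stay within 1.4 kcal/mol of that; a single barrier is another matter: its median move, 6.4 kcal/mol, is at least twice the gap's, 0.6 kcal/mol; what is counted is what the change of level does to a pair's gap, not the error of either level.

This pair's own move of the gap, 3.3 kcal/mol, lies beyond the 1.4 kcal/mol that covers eight cases of ten; the ethoxycarbonyl member has the lower barrier at B3LYP/def2-SVP and the (methoxycarbonyl)methyl member at B3LYP-D3(BJ)/def2-SVP: the order turns.

How often such an estimate holds was counted on some computed cases of the class; for further cases it may hold less often.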